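Working outward from the reacting atoms of `[CH2:8]=[O+:7][O-:4].FC(F)(F)c1cccc([CH:2]=[CH2:3])c1>>FC(F)(F)c1cccc([C@H:2]2[CH2:8][O:7][O:4][CH2:3]2)c1`, C2 of the alkene carries one hydrogen and an aromatic ring, that ring has a trifluoromethyl group meta to the carbon bonded to C2, and C3 is a plain methylene end.

The step drawn here, read from left to right, is a 1,3-dipolar cycloaddition of a carbonyl oxide to an alkene.

The other partner is a chain of three atoms, C8, O7 and O4. C8 carries two hydrogens and nothing else beyond its double bond to O7. O7 has the formal positive charge, and O4, at the far end of the chain, has the formal negative charge. On the right of the arrow stands a single neutral molecule made from both partners, and neither formal charge appears in it. Two bonds are new on the product side: C8-C2, which joins the carbon end of the carbonyl oxide to the carbon bearing the aromatic ring, and O4-C3, which joins the oxygen end to the methylene end of the alkene. No bond breaks as drawn. C8-O7 drops to a single bond, and C2-C3 drops to a single bond. The product ring has five atoms, in the order C2, C8, O7, O4, C3, with its two oxygens side by side. C8 and C3 are now methylene carbons, each bonded to one ring oxygen, and the aromatic ring hangs on C2, the one ring atom with a substituent.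

By reaction energy is meant the difference between the separate, relaxed molecules of the two sides; both levels are run on one set of geometries, from B3LYP-D3(BJ)/def2-SVP; the comparison is of electronic energies in the gas phase. This step's reaction energy reads -64.6 kcal/mol at B3LYP-D3(BJ)/def2-SVP and -58.1 kcal/mol at B3LYP-D3(BJ)/def2-TZVP; that is a shift of +6.5 kcal/mol. In this class, with 241 steps counted, the median shift is +7.1 kcal/mol and eight of ten fall between +6.5 kcal/mol and +8.1 kcal/mol; among those counted, this step lies at the lower end of that span. As to a further step of the class, the reaction energy at B3LYP-D3(BJ)/def2-TZVP is estimated as the one at B3LYP-D3(BJ)/def2-SVP plus 7.1 kcal/mol, allowing 1.0 kcal/mol, that span's farthest reach from its median; what the margin covers is the shift's spread among the counted steps, not the error of either level. Worked on this step, -64.6 kcal/mol plus 7.1 kcal/mol makes -57.5 kcal/mol; at B3LYP-D3(BJ)/def2-TZVP the calculation gives -58.1 kcal/mol; the two values lie 0.6 kcal/mol apart, inside the margin. With the geometries unchanged, a better level, ωB97M-V/def2-TZVP, gives this step a reaction energy of -69.0 kcal/mol.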